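As drawn, each reacting carbon carries one substituent. In the first molecule, `COC(=O)C[C:3]#[N+:4][S-:2]`, C3 bears a methylene group, and that methylene group bears a methyl ester, attached through its carbonyl carbon. The ester group therefore stands one atom away from C3. C3 is triply bonded to N4, which carries a formal positive charge, and N4 is bonded to S2, which stands at the end of the chain and carries a formal negative charge. This molecule is a nitrile sulfide.

The second molecule, `COC(=O)[C:1]#[C:5]C(F)(F)F`, is an alkyne with a group on each carbon of its triple bond. C1 bears a methyl ester, again attached through its carbonyl carbon, and C5 bears a trifluoromethyl group. The two ends of the triple bond carry different groups, so two orientations of the partners can be drawn.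

The reaction as drawn, `COC(=O)C[C:3]#[N+:4][S-:2].COC(=O)[C:1]#[C:5]C(F)(F)F>>COC(=O)C[c:3]1[n:4][s:2][c:1](C(=O)OC)[c:5]1C(F)(F)F`, takes the orientation in which C3-C5 forms and S2-C1 forms, in the same step. C3-N4 and C5-C1, both triple as drawn in the reactants, remain in the product as bonds of the ring, and neither is drawn triple there. N4 stays bonded to both C3 and S2.

The product, `COC(=O)C[c:3]1[n:4][s:2][c:1](C(=O)OC)[c:5]1C(F)(F)F`, is an isothiazole, a five-membered ring of one sulfur, one nitrogen and three carbons, and it carries no formal charges. The ring atoms in sequence are S2, N4, C3, C5 and C1, with C1 bonded to S2. The methylene group and its ester stay on C3, which stands between N4 and C5. The trifluoromethyl group stays on C5, between C3 and C1. The second ester group stays on C1, next to S2, and each of the three ring carbons carries a substituent.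

39 reactions that we have computed ourselves make up a card of this reaction's class: each, as drawn, a 1,3-dipolar cycloaddition of a nitrile sulfide to an alkyne, each with a path that joins its two ends; all of them pair a nitrile sulfide with an internal alkyne, and vary in the group on the nitrile sulfide's carbon and in the group on the beta carbon of the alkynoate; this reaction, of which the same holds, is not among them. A barrier counts from the separated molecules; all energies are electronic, at ωB97M-V/def2-TZVP//B3LYP-D3(BJ)/def2-SVP in the gas phase. The card's barriers have a median of 5.6 kcal/mol, which is the card's estimate for this reaction; eight of ten lie between 2.6 kcal/mol and 9.3 kcal/mol. How far such an estimate carries, the members show: left out in turn and given the median of the others, they are missed by 2.5 kcal/mol on the mean; for 44% of them the estimate lies within two kcal/mol. Computed for this reaction itself, the barrier is 3.0 kcal/mol. Against the card's middle eight tenths this barrier lies inside the span. The estimate missed by 2.6 kcal/mol, too high; that is about as large as the card's mean error of 2.5 kcal/mol. At the saddle point, C3-C5: between 2.30 Å and 2.51 Å in eight of ten of the card's reactions, 2.41 Å in their median, which is the estimate, 2.38 Å in the calculation, 0.03 Å apart; S2-C1: between 2.61 Å and 2.88 Å in eight of ten of the card's reactions, 2.71 Å in their median, which is the estimate, 2.72 Å in the calculation, 0.01 Å apart. Of the two forming bonds, estimate and calculation have the same one as the longer: S2-C1. By how far its bonds have changed, this is an early transition state.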